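`COC(=O)[N-:7][N+:2](C)=[CH2:1].Fc1ccc([C:8]#[CH:6])cc1>>COC(=O)[N:7]1[N:2](C)[CH2:1][CH:6]=[C:8]1c1ccc(F)cc1`

`COC(=O)[N-:7][N+:2](C)=[CH2:1].COB(OC)[C:8]#[CH:6]>>COB(OC)[C:8]1=[CH:6][CH2:1][N:2](C)[N:7]1C(=O)OC`

As drawn, from left to right, either reaction is a 1,3-dipolar cycloaddition of an azomethine imine to an alkyne.

What stays the same: the azomethine imine, the alkyne's terminal carbon, and the way the atoms connect. The azomethine imine is one molecule in both reactions. C1 is a methylene end, double-bonded to N2. N2 carries a methyl group and the formal positive charge. N7, attached to N2, carries the formal negative charge and a methoxycarbonyl group. Its partner in both is a terminal alkyne, with a hydrogen on C6 and a substituent on C8.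

Two bonds form in each reaction: C1-C6 and N7-C8. No bond breaks. C1-N2 drops to a single bond, and C6-C8, triple in the alkyne, is a double bond in the product.

The one group changed is the substituent on C8, itself an atom that gains a bond, the new one to N7. In the 4-fluorophenyl member, a benzene ring is joined to C8 through one ring carbon, with fluorine on the ring carbon opposite. In the dimethoxyboryl member, a boron atom is joined to C8 and carries two methoxy groups.

Each product is a five-membered ring with two adjacent nitrogens and one carbon-carbon double bond. Going round it: N7, N2, C1, C6, C8, and back to N7. N7 keeps its methoxycarbonyl group, N2 its methyl group, C6 its hydrogen, and C8 the group that differs.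

The barriers are told in electronic energy, in the gas phase; two barriers that lie 1.0 kcal/mol or less apart count as too close to call; the geometries come from B3LYP-D3(BJ)/def2-SVP for both levels; the two barriers have one kind of zero: the separated molecules.

At M06-2X/def2-TZVP one finds a barrier of 8.0 kcal/mol for the 4-fluorophenyl member and of 3.6 kcal/mol for the dimethoxyboryl member: the dimethoxyboryl member has the lower one, by 4.4 kcal/mol.

At ωB97M-V/def2-TZVP the barrier is 6.6 kcal/mol for the 4-fluorophenyl member and 2.4 kcal/mol for the dimethoxyboryl member; the gap is 4.2 kcal/mol, and the lower barrier is the dimethoxyboryl member's.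

From M06-2X/def2-TZVP to ωB97M-V/def2-TZVP the 4-fluorophenyl member's barrier moves by -1.4 kcal/mol and the dimethoxyboryl member's by -1.2 kcal/mol; taken as the dimethoxyboryl member's barrier less the 4-fluorophenyl member's, the gap is -4.4 kcal/mol at M06-2X/def2-TZVP and -4.2 kcal/mol at ωB97M-V/def2-TZVP, a move of 0.2 kcal/mol.

Taking the counted pairs of the class together, 79 pairs of 92 reactions, a gap moves by 0.2 kcal/mol in the median where a barrier moves by 0.9 kcal/mol (sizes alone), and by 0.3 kcal/mol or less in eight pairs of ten; where the gap is called at M06-2X/def2-TZVP, in 59 pairs, the order holds at ωB97M-V/def2-TZVP in 59, turns in none and is too close to call in none; this pair is one of those counted.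

As for a further pair of this class, take the gap at M06-2X/def2-TZVP as the estimate of the gap at ωB97M-V/def2-TZVP, usually to within 0.3 kcal/mol; against a gap's 0.2 kcal/mol, a barrier's own median move is 0.9 kcal/mol: twice as much or more; none of these numbers says how accurate either level is.

This pair's own move of the gap, 0.2 kcal/mol, lies within the 0.3 kcal/mol of eight in ten; and the order stands: the lower barrier is the dimethoxyboryl member's at M06-2X/def2-TZVP and at ωB97M-V/def2-TZVP.

How often such an estimate holds was counted on some computed cases of the class; for further cases it may hold less often.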